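`CS(=O)(=O)[N:1]=[N+:4]=[N-:3].O=C1OC[CH:7]=[CH:2]1`

Let us start with what the drawing puts on the board. In the azide, N1 carries the methanesulfonyl group, N4 stands in the middle of the chain and N3 is the terminal nitrogen. The alkene sits in a five-membered ring: C2 is bonded to the ring carbonyl carbon, and C7 to the methylene group that leads to the ring oxygen. We write the step out in full: `CS(=O)(=O)[N:1]=[N+:4]=[N-:3].O=C1OC[CH:7]=[CH:2]1>>CS(=O)(=O)[N:1]1[N:4]=[N:3][C@@H:7]2COC(=O)[C@H:2]12`. As drawn, from left to right, this step is a 1,3-dipolar cycloaddition of an azide to an alkene.

We read off two new bonds, N1-C2 and N3-C7. C2-C7 and N1-N4 each drop to a single bond, and a new ring closes through N1, N4, N3, C7 and C2. Now the questions for the saddle point of this step. How high does it stand? In which kind of energy do we quote it? From which starting point do we count?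

We need a convention before we name a value. Energies are given in electronic energy at ωB97M-V/def2-TZVP//B3LYP-D3(BJ)/def2-SVP in the gas phase and a barrier is counted from the separated molecules, unless something else is named. On that footing the calculation gives a barrier of 21.2 kcal/mol in electronic energy above the separated molecules at ωB97M-V/def2-TZVP//B3LYP-D3(BJ)/def2-SVP in the gas phase.

Now we walk through the kinds of energy. With zero-point energy on the board, we have a barrier of 22.5 kcal/mol in electronic energy with zero-point energy above the separated molecules at ωB97M-V/def2-TZVP//B3LYP-D3(BJ)/def2-SVP in the gas phase. Enthalpy comes next, with a barrier of 21.9 kcal/mol in enthalpy above the separated molecules at ωB97M-V/def2-TZVP//B3LYP-D3(BJ)/def2-SVP in the gas phase. Our next stop is a barrier of 36.1 kcal/mol in free energy (harmonic, 1 atm) above the separated molecules at ωB97M-V/def2-TZVP//B3LYP-D3(BJ)/def2-SVP in the gas phase.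

The treatment of low modes after Grimme places each vibration's entropy between that of a harmonic oscillator and that of a free rotor, closer to the rotor the softer the vibration, while zero-point energy and enthalpy stay harmonic. That treatment brings us to a barrier of 36.4 kcal/mol in free energy (low modes after Grimme, 1 atm) above the separated molecules at ωB97M-V/def2-TZVP//B3LYP-D3(BJ)/def2-SVP in the gas phase. The standard state is the last item in this walk, and here we write down a barrier of 34.2 kcal/mol in free energy (harmonic, 1 M) above the separated molecules at ωB97M-V/def2-TZVP//B3LYP-D3(BJ)/def2-SVP in the gas phase. Beside it we place a barrier of 34.5 kcal/mol in free energy (low modes after Grimme, 1 M) above the separated molecules at ωB97M-V/def2-TZVP//B3LYP-D3(BJ)/def2-SVP in the gas phase.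

So far our zero has been the separated molecules. The two partners also form a complex, and that minimum at the reactant end of the path is a starting point of its own. From there we write a barrier of 28.2 kcal/mol in electronic energy above the complex of the two partners at ωB97M-V/def2-TZVP//B3LYP-D3(BJ)/def2-SVP in the gas phase. For the free energy we have a barrier of 31.4 kcal/mol in free energy (harmonic, 1 M) above the complex of the two partners at ωB97M-V/def2-TZVP//B3LYP-D3(BJ)/def2-SVP in the gas phase.

How far apart do the two zeros lie at the level of the geometries? Counted from the complex of the two partners the barrier in electronic energy at B3LYP-D3(BJ)/def2-SVP in the gas phase is 11.8 kcal/mol higher than counted from the separated molecules. Keep basis-set superposition in mind: with a double-zeta basis, partners that sit close use each other's basis functions, so the complex and the saddle point both come out a few kcal/mol too low relative to the separated molecules.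

Where does the step lead? The calculation arrives at a reaction energy that comes to -11.4 kcal/mol in electronic energy between the minima at the two ends of the path at B3LYP-D3(BJ)/def2-SVP in the gas phase. We also write down a reaction energy that comes to -16.9 kcal/mol in electronic energy between the minima at the two ends of the path at ωB97M-V/def2-TZVP//B3LYP-D3(BJ)/def2-SVP in the gas phase.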